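`CC[C:2](C(=O)OC)=[N+:9]=[N-:7].c1cc([C:8]#[CH:4])ccn1>>CC[C@@:2]1(C(=O)OC)[N:9]=[N:7][C:8](c2ccncc2)=[CH:4]1`

`CC[C:2](C(=O)OC)=[N+:9]=[N-:7].N#CC[C:8]#[CH:4]>>CC[C@:2]1(C(=O)OC)[N:9]=[N:7][C:8](CC#N)=[CH:4]1`

As drawn, from left to right, either reaction is a 1,3-dipolar cycloaddition of a diazo compound to an alkyne.

The single change between the two structures is the group on C8 of the alkyne: a pyridine ring in the 4-pyridyl member, a cyanomethyl group in the cyanomethyl member. In the 4-pyridyl member, the ring is joined to C8 through the ring carbon opposite its nitrogen. In the cyanomethyl member, a methylene carbon joins C8 to a cyano group. The second molecule is the same in both reactions, a diazo compound whose carbon C2 carries an ethyl group and a methyl ester group. C2 is bonded to N9, and N9 to the terminal nitrogen N7. In each alkyne, C4 is the terminal carbon and carries a hydrogen, and C8 is the carbon triple-bonded to it. Two bonds form: C2-C4 and N7-C8. C2-N9 drops to a single bond, and C4-C8 drops from a triple to a double bond. The changed group therefore sits directly on a reacting atom, C8, one end of the new N7-C8 bond. Each product is a ring of five atoms, C2, N9, N7, C8 and C4, with a double bond between N9 and N7 and another between C8 and C4. C2 keeps its ethyl and ester groups as a ring carbon, C4 keeps its hydrogen, and C8 keeps the 4-pyridyl or cyanomethyl group.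

Electronic energy and the gas phase apply to every barrier here; the geometries come from B3LYP-D3(BJ)/def2-SVP for both levels; gaps of 1.0 kcal/mol or less are left uncalled; both members' barriers are counted from the separated molecules.

The 4-pyridyl member comes to a barrier of 20.3 kcal/mol at B3LYP/def2-SVP, the cyanomethyl member to one of 19.2 kcal/mol: the two lie 1.1 kcal/mol apart, and the cyanomethyl member has the lower barrier.

At B3LYP-D3(BJ)/def2-SVP the barrier is 12.3 kcal/mol for the 4-pyridyl member and 11.7 kcal/mol for the cyanomethyl member, a gap of 0.6 kcal/mol: too close to call.

The barriers move by -8.0 kcal/mol for the 4-pyridyl member and by -7.5 kcal/mol for the cyanomethyl member between B3LYP/def2-SVP and B3LYP-D3(BJ)/def2-SVP; with its sign, as the cyanomethyl member's barrier less the 4-pyridyl member's, the gap reads -1.1 kcal/mol and then -0.6 kcal/mol: a move of 0.5 kcal/mol.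

With 327 pairs of 313 reactions of this class counted, a gap moves by 0.7 kcal/mol in the median where a barrier moves by 6.9 kcal/mol (sizes alone), and by 1.8 kcal/mol or less in eight pairs of ten; where the gap is called at B3LYP/def2-SVP, in 238 pairs, the order holds at B3LYP-D3(BJ)/def2-SVP in 184, turns in 11 and is too close to call in 43; the count takes in this pair too.

Where a further pair of the class comes in, the gap at B3LYP-D3(BJ)/def2-SVP is estimated as the gap at B3LYP/def2-SVP, plus or minus 1.8 kcal/mol in eight cases of ten; a barrier by itself moves by 6.9 kcal/mol in the median, at least twice as far as a gap (0.7 kcal/mol); these numbers leave aside how near either level comes to the truth.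

With 0.5 kcal/mol, the move of this pair's gap lies within the allowance of 1.8 kcal/mol; the cyanomethyl member has the lower barrier at B3LYP/def2-SVP; at B3LYP-D3(BJ)/def2-SVP the two are too close to call.

How often such an estimate holds was counted on some computed cases of the class; for further cases it may hold less often.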